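Look at the groups around the reacting atoms, as drawn here: `C[C@@H:1]([CH2:4]C#N)[N+:9](C)(C)[O-:7]>>C/[CH:1]=[CH:4]\C#N.C[N:9](C)[OH:7]`. The step drawn here, read from left to right, is a Cope elimination.

What stands on the left? One molecule, an amine oxide. N9 carries two methyl groups, the oxygen O7 and the carbon C1. N9 bears a formal positive charge, and O7 bears a formal negative charge. What sits on C1? A methyl group, one hydrogen, N9 and C4, and C1 is a stereocentre as drawn. Next door, C4 carries the cyano group and two hydrogens, and one of these two is named H4. The carbon chain runs from the methyl group through C1 and C4 to the cyano group, with the nitrogen on one reacting carbon and H4 on its neighbour.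

Which bonds change? Two bonds break, C1-N9 and H4-C4. One bond forms, H4-O7. C4-C1 rises to a double bond. Between N9 and O7 the bond stays in place, and the two methyl groups stay on N9.

How many molecules stand on the right? Two. In the alkene, C1 now bears the methyl group and one hydrogen, C4 bears the cyano group and one hydrogen, and these two groups stand on the same side of the new double bond as drawn. In the dimethylhydroxylamine, O7 now bears the former H4, and N9 carries no formal charge.

Both barriers count from the reactant at its lowest located minimum, at B3LYP-D3(BJ)/def2-SVP in the gas phase, with geometries and harmonic frequencies of that level; in this class one molecule passes through the saddle point. Added here is the change in zero-point energy, the energy that a molecule's vibrations keep even at absolute zero. The barrier goes from 11.5 kcal/mol in electronic energy to 8.5 kcal/mol with zero-point energy: by -3.0 kcal/mol. Over 63 counted reactions of the class: a median of -4.3 kcal/mol, -4.8 kcal/mol to -3.5 kcal/mol for four in five. For a further reaction of the class: its electronic barrier less 4.3 kcal/mol, margin 0.8 kcal/mol: enough in at least four of five counted reactions. Here: 7.2 kcal/mol with the median correction, 8.5 kcal/mol by the calculation: 1.3 kcal/mol apart, outside the margin.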